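`CC(=O)OC[N+:1]([BH-:8](C)C)=[C:7](C)C>>CC(=O)OC[N:1]([B:8](C)C)[CH:7](C)C`

`C[BH-:8](C)[N+:1](C(F)F)=[C:7](C)C>>C[B:8](C)[N:1](C(F)F)[CH:7](C)C`

The two reactions drawn here belong to one class: read from left to right, each is a hydride shift from boron to carbon in the Lewis adduct of a borane and an imine.

The acetoxymethyl member and the difluoromethyl member share one reacting core. In each reactant, N1 is singly bonded to B8 and doubly bonded to C7; B8 carries H8 and two methyl groups, and C7 carries two methyl groups. As drawn, N1 bears the positive formal charge and B8 the negative one. In both members, the H8-C7 bond forms and the B8-H8 bond breaks. In the same step, the C7-N1 bond drops to a single bond, and both formal charges disappear.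

The one group that is changed stands on N1, the atom between B8 and C7. N1 keeps the same three neighbours, and its bond to C7 is the one drawn double in the reactant. In the acetoxymethyl member, the group is a methylene carbon bonded to the oxygen of an acetate ester. In the difluoromethyl member, it is a carbon bearing two fluorine atoms and one hydrogen. Neither group contains an atom of a bond that forms or breaks.

In each product, C7 is the carbon of an isopropyl group on N1 and bears the former H8. B8 has three neighbours: two methyl carbons and N1. The changed group remains on N1 as drawn in the reactant.

One set of geometries, from B3LYP-D3(BJ)/def2-SVP, serves both levels; every barrier below is an electronic energy in the gas phase; two barriers that lie 1.0 kcal/mol or less apart count as too close to call; the zero of both barriers is the reactant at its lowest located minimum.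

At B3LYP-D3(BJ)/def2-SVP, the acetoxymethyl member has a barrier of 22.7 kcal/mol and the difluoromethyl member one of 20.7 kcal/mol: the two lie 2.0 kcal/mol apart, and the difluoromethyl member has the lower barrier.

The acetoxymethyl member's barrier stands at 22.1 kcal/mol and the difluoromethyl member's at 21.4 kcal/mol at ωB97M-V/def2-TZVP; with 0.7 kcal/mol between the two, the barriers are too close to call.

The barriers move by -0.6 kcal/mol for the acetoxymethyl member and by +0.7 kcal/mol for the difluoromethyl member between B3LYP-D3(BJ)/def2-SVP and ωB97M-V/def2-TZVP: the gap (the difluoromethyl member's barrier less the acetoxymethyl member's) goes from -2.0 kcal/mol to -0.7 kcal/mol and so moves by 1.3 kcal/mol.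

Over 115 counted pairs, made of 80 reactions of this class, the median size of a barrier's move is 0.7 kcal/mol, that of a gap's move 0.8 kcal/mol; 1.5 kcal/mol or less holds for eight of ten gaps; the order that is called at B3LYP-D3(BJ)/def2-SVP, in 75 pairs, stands at ωB97M-V/def2-TZVP in 65, is turned round in none and is too close to call in 10; the count holds this pair too.

Turning to a further pair of the class, the gap at ωB97M-V/def2-TZVP is estimated as the gap at B3LYP-D3(BJ)/def2-SVP, plus or minus 1.5 kcal/mol in eight cases of ten; a barrier by itself moves by 0.7 kcal/mol in the median, no further than a gap (0.8 kcal/mol); how true either level is lies outside these numbers.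

This pair's own move of the gap, 1.3 kcal/mol, lies within the 1.5 kcal/mol of eight in ten; and the order that is called at B3LYP-D3(BJ)/def2-SVP cannot be called at ωB97M-V/def2-TZVP.

How often such an estimate holds was counted on some computed cases of the class; for further cases it may hold less often.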